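Look with me at the reaction as drawn: `c1c(N2CC[C@@H]3CC[C@@H](N3C)C2)c[n:3]nc1.c1cc(F)ccc1[CH2:6][Br:1]>>[C@@H]12N([C@@H](CN(c3ccn[n+:3](c3)[CH2:6]c3ccc(cc3)F)CC1)CC2)C.[Br-:1]`. What sits at the reacting atoms? N3 is a ring nitrogen with the second ring nitrogen on one side and a ring carbon bearing a hydrogen on the other. The next carbon round that ring carries the amine nitrogen of the bridged bicyclic unit. C6 is a methylene carbon, bonded to Br1 and to a benzene ring with fluorine in the para position. Which bonds change? N3-C6 forms and C6-Br1 breaks. In the product N3 carries a formal positive charge, and bromide is the counterion. The step is a substitution of halide by the ring nitrogen of a pyridine-type ring.

Now, you have one saddle point here, yet several numbers can be quoted for it. How high is the barrier, then? Does the number move with the kind of energy? Does it move with the zero you choose?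

Let us fix the convention: the scale is gas-phase electronic energy, from the isolated molecules, save where noted. A neural network potential named OrbMol v2 supplied the coordinates and energies. For this saddle point the computation finds a barrier of 17.6 kcal/mol in electronic energy above the isolated molecules. One initial conformer lies behind the barrier.

Next, the kind of energy. You will meet the treatment of low modes after Grimme here: each vibration gets an entropy between that of a harmonic oscillator and that of a free rotor, closer to the rotor the softer the vibration, while zero-point energy and enthalpy stay harmonic. In free energy (298 K and 1 atm, low modes treated after Grimme), the barrier from the separated molecules lies 14.8 kcal/mol higher than in electronic energy. On that scale the saddle point stands at a barrier of 32.4 kcal/mol in free energy above the separate molecules.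

And the zero? You have two on offer for a pair of reactants: the molecules apart, or the two partners bound as one pair. For the same saddle point the calculation also holds a barrier of 27.2 kcal/mol in electronic energy above the complex of the two partners. The electronic barrier is 9.6 kcal/mol higher from the two partners' complex than from the separated molecules. Turning to free energy, the figure is a barrier of 27.9 kcal/mol in free energy above the complex of the two partners. The potential approximates ωB97M-V with def2-TZVPD.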